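`n1(C)c(=O)c2[c:11]([c:7](c1)-[c:8]1[c:3]([cH:10]cc([cH:4]1)S(CC)(=O)=O)-[c:12]1[c:9]([CH3:2])ccc[cH:1]1)cc(C(NCC)=O)[nH]2`

I begin with the rings. A pyrrole shares C11 with a pyridone, and the pyrrole carries an ethyl amide on the carbon beside its nitrogen. The pyridone holds a carbonyl, and a methyl group sits on its nitrogen. C7 of the pyridone is bonded to C8 of a central benzene ring. That ring holds an ethyl sulfone on the carbon opposite C3, and C3 is bonded to C12 of an outer benzene ring. The outer ring hangs on that single bond alone. I draw it: `n1(C)c(=O)c2[c:11]([c:7](c1)-[c:8]1[c:3]([cH:10]cc([cH:4]1)S(CC)(=O)=O)-[c:12]1[c:9]([CH3:2])ccc[cH:1]1)cc(C(NCC)=O)[nH]2`.

I look for what moves. The step is the passage of two linked aromatic rings through a common plane. The axis here is C3-C12, with the central ring at one end and the outer ring at the other. Both energies and geometries were computed with OrbMol v2, a neural network potential. I read the flanks atom by atom. next to the axis, C8 bears an aryl ring, C10 bears a hydrogen, C9 bears a methyl group and C1 bears a hydrogen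

The drawing leaves things open. Which edge passes which? How far do the rings come into line, and how far apart do they stand at each end? Which atoms come nearest on each edge? Does the axis bond stretch on the way? Does the angle at C12 give way? Does anything else move with the outer ring? What does the climb cost, and do start and end sit level?

I want the shape before the energy. At the saddle point C8 faces C1 and C10 faces C9. Before the turn the twist of one ring against the other is about 70°, at the saddle point 2°, after the turn about 60°. The torsion C8-C3-C12-C9 measures 177° in the transition state. Now I go to the edges. On the edge where C8 faces C1, the closest contact at the transition state is C7···H1 at 2.09 Å. Where C10 passes C9, H10···H2 closes to 1.88 Å at the saddle. Next comes the axis bond. At the transition state C3-C12 measures 1.51 Å; it is 1.49 Å before the turn and 1.49 Å after the turn. The angle C3-C12-C1 is 119° at all three points. C7-C8 turns as well on the way. The potential imitates ωB97M-V with def2-TZVPD. I read the energies last. Barriers count from the starting minimum, as gas-phase electronic energy, unless said otherwise. The turn costs a climb of 18.2 kcal/mol in electronic energy to the saddle point, and it comes to a free energy barrier of 20.1 kcal/mol at 298 K (low modes after Grimme). The barrier rests on a single starting conformer. The end minus the start comes to 0.5 kcal/mol in electronic energy, and the two count as level. In free energy at 298 K the end lies at 1.0 kcal/mol against the start. The passage with C8 facing C9 was not computed.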